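In the step `S(c1ccc(cc1)OC)c1ccc(cc1)NC1=NC[CH2:1]N1.c1c2c(ccc1)C(=O)[N:5]([O:3])C2=O>>C1(N[CH:1]CN=1)Nc1ccc(Sc2ccc(OC)cc2)cc1.c1cc2C(=O)[N:5]([OH:3])C(c2cc1)=O`, how far has each changing bond moved at the transition state, and what does that arrangement cost?

This is a hydrogen atom transfer to the phthalimide N-oxyl radical.

The substrate carries a five-membered ring of three carbons and two nitrogens. The ring carbon between the two nitrogens bears an exocyclic nitrogen, and that nitrogen is joined to a benzene ring; a sulfur links this ring to a second benzene ring, which has a methoxy group opposite the sulfur. C1 is a ring methylene carbon. On one side it is bonded to the ring nitrogen that bears a hydrogen, and on the other to a second methylene, which is joined to the doubly bonded ring nitrogen. In the phthalimide oxyl, O3 is attached to N5, and N5 stands between the two carbonyl carbons of a five-membered ring fused to a benzene ring.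

C1-H1 breaks and H1-O3 forms. In the products, C1 keeps one hydrogen and carries the radical centre, while O3 bears the former H1. The drawing leaves open what the nitrogen beside C1 does to the cost of this step.

How long are the bonds to H1 in the transition state? The bond that breaks has a C1-H1 length of 1.09 Å at the start of the path. The bonds to H1 stand at 1.29 Å for H1-O3 and 1.27 Å for C1-H1 in the transition structure. The new bond measures an H1-O3 distance of 0.99 Å at the product end of the path.

O3 is drawn singly bonded to N5 on both sides of the reaction. What happens to that distance? The computation yields N5-O3 at 1.25 Å at the start of the path, an N5-O3 distance of 1.32 Å in the transition state and an N5-O3 distance of 1.36 Å at the end of the path.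

How high is the step? Here, barriers count from the partners' complex, as gas-phase electronic energy. The neural network potential OrbMol v2 supplied both geometries and energies. The potential imitates ωB97M-V with def2-TZVPD. Electronic energies were corrected by a small network trained on similar steps at the potential's target DFT level. The hydrogen transfer has a barrier that comes to 18.8 kcal/mol. And where do the products lie? The two products come with a 9.4 kcal/mol reaction energy from the first minimum to the last, where the products stay together as one complex. The start is one located arrangement of the partners, in one conformer, which need not be the lowest. Zero-point energy is left out of the electronic energies, and a hydrogen moves in this step.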